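Two bonds have to be made in `O=[C:2]=[C:6](F)F.COC(=O)[C:9]#[C:1]C>>COC(=O)[C:9]1=[C:1](C)[C:6](F)(F)[C:2]1=O`: C6-C1 and C2-C9, and none of the drawn bonds is broken outright. As drawn, from left to right, this step is a [2+2] cycloaddition of a ketene with an alkyne to a cyclobutenone. In the ketene, a chain of cumulated double bonds runs from the oxygen through C2 to C6; C2 bears the oxygen and no other substituent, and C6 carries two fluorine atoms. In the alkyne, C9 and C1 are joined by a triple bond, C9 carries the methyl ester group through its carbonyl carbon, and C1 carries a methyl group. Neither alkyne carbon bears a hydrogen. The labels pair the ends: the new bond C6-C1 joins the difluorinated carbon to the methyl-bearing carbon, and the new bond C2-C9 joins the ketene's carbonyl carbon to the ester-bearing carbon. In the product a four-membered carbon ring is new: C6-C2 drops to a single bond, C2 is a ring ketone carbon, C6 is a ring carbon bearing both fluorine atoms, and C9-C1 drops to a double bond. Counted from the separated molecules: electronic energies, gas phase, geometries from B3LYP-D3(BJ)/def2-SVP throughout. +2.3 kcal/mol: by so much this step's barrier moves from B3LYP-D3(BJ)/def2-SVP, 2.9 kcal/mol, to B3LYP-D3(BJ)/def2-TZVP, 5.2 kcal/mol. The moves of 102 steps computed alike in its class have the median +3.0 kcal/mol; eight of ten of those steps lie between +2.2 kcal/mol and +4.3 kcal/mol: this step lies inside that span. For a next step computed alike expect the barrier at B3LYP-D3(BJ)/def2-TZVP within 1.3 kcal/mol of its barrier at B3LYP-D3(BJ)/def2-SVP plus the class's median: in the class itself that held for eight of ten or more of the steps. This step's own barriers, 2.9 kcal/mol at B3LYP-D3(BJ)/def2-SVP and 5.2 kcal/mol at B3LYP-D3(BJ)/def2-TZVP, differ by 2.3 kcal/mol; the sum comes to 5.9 kcal/mol with the median, 0.7 kcal/mol away: within the allowance. This step is not among the 102 steps counted.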